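Start with me at the reactant end of the path, where no bond has begun to change yet. The step as drawn is `CC(C)O[C@H:6]([CH2:5][CH:8]=[CH2:9])[CH:4]=[CH2:2]>>CC(C)O/[CH:6]=[CH:4]\[CH2:2][CH2:9][CH:8]=[CH2:5]`. The step drawn here, read from left to right, is a Cope rearrangement.

What do you have on the left? Read the carbons in a line: C2, C4, C6, C5, C8, C9. That is a chain of six carbons with a double bond at each end, C4-C2 at one end and C9-C8 at the other, and two saturated carbons, C6 and C5, between those double bonds. The molecule is an ether: an oxygen on C6 carries an isopropyl group.

What sits on the reacting atoms? Go round them one at a time. C2 and C9 are methylene ends, each with two hydrogens. C4 and C8 each carry one hydrogen and no other group. C5 is a methylene carbon. C6 is the one substituted atom of the six: it bears the isopropoxy oxygen and one hydrogen, and its other two bonds go to C4 and C5. Those four partners differ, and C6 is drawn as a stereocentre.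

Which bonds have to change? Look at the two ends of the chain. C9-C2 forms, a new bond between the two methylene ends. C5-C6 breaks, the bond between the two saturated carbons of the reactant. Now follow the double bonds. C4-C2 drops to a single bond, and C6-C4 rises to a double bond. On the other side, C9-C8 drops to a single bond, and C8-C5 rises to a double bond.

What do you have on the right? Again a chain of six carbons, now in the line C6, C4, C2, C9, C8, C5, again with a double bond at each end and two saturated carbons, C2 and C9, between them. C5 is the new methylene end. The isopropoxy oxygen stays on C6, which now belongs to a double bond, so the product is an enol ether. The oxygen and C2 are drawn on the same side of C6-C4.

At the saddle point the six reacting atoms form a ring, and that ring is a chair.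

How far a bond has come means the share that it has made of its change in Wiberg bond order between the path's two ends; energies are electronic, at B3LYP-D3(BJ)/def2-SVP, in the gas phase, counted from the minimum at the reactant end of the path. 30.7 kcal/mol up to the saddle point, -4.6 kcal/mol from end to end of the path. At the saddle point C9-C2 measures 2.18 Å (bond order 0.40) and C5-C6 measures 2.13 Å (bond order 0.43). There the two forming and breaking bonds have come 48% of their way on the mean; in its class, 509 steps computed alike, the median is 49% and eight of ten lie between 47% and 53%: this step lies at the lower edge of that span, within a point of its end. Of these steps the half with a reaction energy of -2.0 kcal/mol or under has its saddle points at a median of 48%, the other half at 50%: in this class the bonds have come less far at the saddle points of the steps with the lower reaction energies; this step is of the half with the lower reaction energies. From class to class: of the 87 classes computed alike, the third whose median reaction energies are the most downhill (-107.9 kcal/mol to -31.5 kcal/mol) has its classes' saddle points at a median of 27%, the middle third 39%, the third at the uphill end (-9.5 kcal/mol to +39.7 kcal/mol) 51%; this step's class, at -2.0 kcal/mol, is of the last third; for related steps textbooks know this direction, the more downhill the earlier the saddle point, as the Hammond postulate. Eight of ten or more of the steps of this step's class keep within 4 points of its median; allow for as much on a next step of the class; less far the lower that next step's reaction energy.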